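Student: In this rearrangement, where along the path does the old carbon-carbon bond let go, where does the new one close, and how high is the climb?

Tutor: Start with what the drawing shows. The reactant is `CCC(=O)[C@@:1](C)([CH2:7][CH:6]=[CH2:8])[CH:4]=[CH2:2]`. C1 is a quaternary carbon. It carries a methyl group, the carbonyl carbon of an ethyl ketone, a vinyl group made of C4 and C2, and an allyl arm made of C7, C6 and C8. C2 and C8 are the two terminal methylene carbons. In the product, `CCC(=O)/[C:1](C)=[CH:4]/[CH2:2][CH2:8][CH:6]=[CH2:7]`, C1 and C4 share a double bond that sits next to the carbonyl group, and C6 and C7 make up a terminal alkene.

Now the bonds. C7-C1 breaks. C8-C2 forms. C1-C4 rises to a double bond, and so does C6-C7. C4-C2 drops to a single bond, and so does C8-C6. At the transition state the reacting atoms form a ring of six atoms in a boat shape, with the ketone's carbonyl group s-trans to the developing C1-C4 double bond.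

What would one say from the structures alone? A forecaster who saw no numbers reasoned that six atoms trading bonds around such a ring should do so in a single pass with no intermediate. The forecaster thought that the carbonyl group on C1 would stabilise radical-like character growing there as C7-C1 weakens. It reasoned that breaking should therefore run ahead of forming. The position of the transition state was guessed to be central. For the height, the forecaster argued that the boat shape would add a penalty on top of what a quaternary substrate of this kind should need.

Now we walk the path. Two conventions come with it: what follows is electronic energy at B3LYP-D3(BJ)/def2-SVP in the gas phase wherever nothing else is named, with each barrier counted from the minimum at the reactant end of the path, and bond orders are Wiberg bond orders in the IAO basis.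

Look at the two ends of the ring near the start of the stretch, C1 with C7 on one side and C2 with C8 on the other: 4% into the stretch of the path in which the bonds change, the electronic energy at B3LYP-D3(BJ)/def2-SVP in the gas phase stands at 16.3 kcal/mol above the minimum at the reactant end of the path; C8-C2 is 2.79 Å long (bond order 0.02), C7-C1 is 1.74 Å long (0.83).

Next, look at the same two pairs of atoms at the top of the profile: 50% into that stretch the energy stands at 32.1 kcal/mol; C8-C2 is 2.39 Å long (bond order 0.30), C7-C1 is 2.33 Å long (0.32).

That point is the saddle point, and the calculation assigns the step a 32.1 kcal/mol barrier in electronic energy above the minimum at the reactant end of the path at B3LYP-D3(BJ)/def2-SVP in the gas phase. A single-point energy on the same geometry yields a 41.9 kcal/mol barrier in electronic energy above the minimum at the reactant end of the path at ωB97M-V/def2-TZVP//B3LYP-D3(BJ)/def2-SVP in the gas phase.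

Now your questions can be settled one by one. On the height: the blind forecast of 33.0 kcal/mol for the barrier in electronic energy above the minimum at the reactant end of the path at B3LYP-D3(BJ)/def2-SVP in the gas phase was 0.9 kcal/mol too high, which counts as a hit. As for the sequence of the two sigma bonds, the blind forecast that C7-C1 would change before C8-C2 along the path holds: along the path C8-C2 lags behind C7-C1. The forecast that the transition state would be central holds: judged by how far the bond changes have come, the transition state is central. Concerning the course of the path as a whole, the forecast that the path would run in one stage holds: along the path the bonds change in one stage.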